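Bonds to track in `[CH:8]#[N+:4][CH2-:6].COC(=O)[C:2]1=[CH:3]C(=O)C=CC1=O>>COC(=O)[C@@:2]12C(=O)C=CC(=O)[C@@H:3]1[CH2:6][N:4]=[CH:8]2`: C8-C2 and C6-C3 form, and C2-C3 drops to a single bond. The step drawn here, read from left to right, is a 1,3-dipolar cycloaddition of a nitrile ylide to an alkene.

The ylide `[CH:8]#[N+:4][CH2-:6]` is a chain of three heavy atoms. C8 is its terminal carbon, with one hydrogen and a triple bond to N4, and N4 bears the formal positive charge. C6 is the methylene end and bears the formal negative charge. The alkene `COC(=O)[C:2]1=[CH:3]C(=O)C=CC1=O` is a benzoquinone with a methyl ester on its six-membered ring, and the two ring carbonyl groups flank the C2-C3 double bond. The ester group sits on C2, and C3 carries a hydrogen.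

The drawing pairs the ends in one orientation: the ylide's hydrogen-bearing carbon goes to the ester-bearing ring carbon, and its methylene end goes to the ring carbon with the hydrogen. The product side is one molecule, `COC(=O)[C@:2]12[CH:8]=[N:4][CH2:6][C@H:3]1C(=O)C=CC2=O`. Its new ring has five members, C2, C3, C6, N4 and C8, and it shares the C2-C3 edge with the six-membered ring. C8 and N4 are now joined by a double bond where the ylide had a triple bond, and the two formal charges are gone. C6 is now a ring methylene. C2 carries no hydrogen, C3 keeps its hydrogen, and both are stereocentres with a configuration given in the drawing.

The geometries, the harmonic frequencies and the energies all come from one level, B3LYP-D3(BJ)/def2-SVP in the gas phase; for both reaction energies the reactant side's energy is taken off the product side's: a difference between the separate, relaxed molecules of the two sides; in this class two molecules become one; each species counts as an ideal gas at 1 atm, 298.15 K. In electronic energy the reaction energy is -67.3 kcal/mol, in free energy -48.7 kcal/mol: this step's correction comes to +18.6 kcal/mol. Two molecules end as one, so free motion has turned into vibration: the entropy term alone comes to +14.3 kcal/mol; the rest of the correction, +4.3 kcal/mol, is zero-point energy and thermal enthalpy. Class aside, over 22,021 computed steps in which two molecules become one, none larger than 28 non-hydrogen atoms, the correction has a median of +18.1 kcal/mol, and four in five lie between +16.1 kcal/mol and +19.7 kcal/mol; for a step whose class is not counted, that gives: electronic reaction energy plus 18.1 kcal/mol, margin 2.0 kcal/mol. That margin comes from the classes counted, most of them cycloadditions, and does not hold for every class: many steps that join two molecules add only about 15 kcal/mol. In this one class 262 steps are counted: median correction +19.4 kcal/mol, four fifths of them between +18.3 kcal/mol and +20.3 kcal/mol; the step told here stands inside that range. To estimate the reaction energy in free energy of a further step of this class, add 19.4 kcal/mol to its electronic reaction energy and allow 1.1 kcal/mol, as far as that range reaches from the median; what the margin covers is the correction's spread, not the error of a reaction energy. This step by the coarser rule: -49.2 kcal/mol, against -48.7 kcal/mol from the calculation, a gap of 0.5 kcal/mol, inside that rule's margin of 2.0 kcal/mol. By the class's rule the estimate is -67.3 kcal/mol plus 19.4 kcal/mol, or -47.9 kcal/mol: a gap of 0.8 kcal/mol to the computed -48.7 kcal/mol, inside that rule's margin of 1.1 kcal/mol; here the coarser rule comes nearer. This step's electronic reaction energy is better taken from ωB97M-V/def2-TZVP, which on the same geometries gives -74.5 kcal/mol.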